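The bonds at stake can be read from the drawing, `C[N+:5](=[CH2:9])[C-:6](C(=O)C(F)(F)F)[C:8](C(F)(F)F)=[O:2]>>C[N:5]1[CH2:9][O:2][C:8](C(F)(F)F)=[C:6]1C(=O)C(F)(F)F`. C9-O2 forms. N5-C9 drops to a single bond, C8-O2 drops to a single bond, and C6-C8 rises to a double bond. No bond is drawn as broken outright. Of the two trifluoroacetyl groups on C6 in the reactant, one supplies C8 and O2 to the new ring, and the other stays outside it as a substituent on C6. The formal charges of the reactant, the plus on N5 and the minus on C6, are absent from the product, which carries a five-membered ring. The step drawn here, read from left to right, is a ring closure of an acyl azomethine ylide to a 4-oxazoline. The transition state is s-cis: the non-reacting carbonyl group on C6 has its oxygen on the same side of its bond to C6 as the forming double bond C6-C8.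

How high does this saddle point lie above the reactant? Is that height a single figure, or does it move when the energy comes from another level of theory, or when the medium changes?

Energies are given in electronic energy at ωB97M-V/def2-TZVP//B3LYP-D3(BJ)/def2-SVP in the gas phase, unless something else is named, and a barrier is counted from the reactant at its lowest located minimum. For this one saddle point, the calculation gives a 2.0 kcal/mol barrier in electronic energy above the reactant at its lowest located minimum at ωB97M-V/def2-TZVP//B3LYP-D3(BJ)/def2-SVP in the gas phase. That figure is one value among several for the same structures. Keeping the structures of the saddle point and of the minima on both sides as B3LYP-D3(BJ)/def2-SVP gave them, the barrier in electronic energy above the reactant at its lowest located minimum in the gas phase is 2.9 kcal/mol at B3LYP-D3(BJ)/def2-SVP, 1.9 kcal/mol at B3LYP/6-31G(d), 4.7 kcal/mol at M06-2X/6-311+G(d,p), 1.8 kcal/mol at PBE0-D3(BJ)/def2-SVP and 2.0 kcal/mol at ωB97M-V/def2-TZVP. The natural reference for each comparison is the level that supplied the geometries. Against that reference, going from B3LYP-D3(BJ)/def2-SVP to M06-2X/6-311+G(d,p)//B3LYP-D3(BJ)/def2-SVP, in electronic energy in the gas phase, raises the barrier, counted from the reactant at its lowest located minimum, by 1.8 kcal/mol. A second comparison runs on the same structures: going from B3LYP-D3(BJ)/def2-SVP to PBE0-D3(BJ)/def2-SVP//B3LYP-D3(BJ)/def2-SVP, in electronic energy in the gas phase, lowers the barrier, counted from the reactant at its lowest located minimum, by 1.2 kcal/mol.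

The last thing varied is the medium, with two continuum models for each of two solvents. For the first solvent, going from the gas phase to a conductor-like polarizable continuum model of acetonitrile at B3LYP-D3(BJ)/def2-SVP, in electronic energy, raises the barrier, counted from the reactant at its lowest located minimum, by 3.6 kcal/mol. The second model of that solvent is next: going from the gas phase to the SMD (solvation model based on density) continuum model of acetonitrile at B3LYP-D3(BJ)/def2-SVP, in electronic energy, raises the barrier, counted from the reactant at its lowest located minimum, by 3.6 kcal/mol. The other solvent comes after it, and here going from the gas phase to a conductor-like polarizable continuum model of toluene at B3LYP-D3(BJ)/def2-SVP, in electronic energy, raises the barrier, counted from the reactant at its lowest located minimum, by 1.9 kcal/mol. Its second model completes the set: going from the gas phase to the SMD (solvation model based on density) continuum model of toluene at B3LYP-D3(BJ)/def2-SVP, in electronic energy, raises the barrier, counted from the reactant at its lowest located minimum, by 1.8 kcal/mol.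

What remains is where the step leads, from the ylide `C=[N+](C)[C-](C(=O)C(F)(F)F)C(=O)C(F)(F)F` to the ring `CN1COC(C(F)(F)F)=C1C(=O)C(F)(F)F`. The closure shows a reaction energy in electronic energy between the minima at the two ends of the path at ωB97M-V/def2-TZVP//B3LYP-D3(BJ)/def2-SVP in the gas phase that comes to -10.8 kcal/mol. The step also shows a reaction energy in electronic energy between the minima at the two ends of the path at B3LYP-D3(BJ)/def2-SVP in the gas phase that comes to -6.0 kcal/mol.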